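Study note on one step. The forecaster could see the structures and which bonds change, and it saw no number of the calculation. The step as drawn: `[nH]1c2c(cccc2)nc1NCC[N:8](CCNc1[nH]c2ccccc2n1)C.[CH2:2](C=C)[Br:4]>>C=C[CH2:2][N+:8](C)(CCNc1[nH]c2ccccc2n1)CCNc1nc2c(cccc2)[nH]1.[Br-:4]`

The drawing shows a substitution of halide by a tertiary amine.

Reading the drawing: N8 in the substrate bears a methyl group and two arms of two carbons each. Each arm ends in an amino group on a benzimidazole ring system. In the allyl bromide, Br4 sits on C2, and C2 is joined to the vinyl group. N8-C2 forms and C2-Br4 breaks, so the neutral substrate becomes a cation and Br4 leaves as bromide.

Now the forecaster's line of thought, barrier before lengths. The forecaster reasoned that charge separation between two neutral partners should weigh against the step. It reasoned that bromide should leave readily. The forecaster thought the vinyl group beside C2 should help as well. It judged that the two long arms on N8 should get in the way only moderately. The main feature was expected to be the hydrogens on the amino groups and rings of those arms. The forecaster expected them to gather around Br4 as it takes up negative charge. It reasoned that this built-in cover should bring the barrier below that of a simple trialkylamine. For the geometry, the forecaster expected C2-Br4 to be clearly stretched at the saddle point. It expected N8-C2 to stay clearly longer there than the final bond.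

Now for what the numbers say.

Behind geometries and energies stands a neural network potential named OrbMol v2.

For everything below, the zero is the two partners' complex, with gas-phase electronic energy, except where stated.

The height comes first: the calculation gives a 33.7 kcal/mol barrier. The blind guess of 18.0 kcal/mol for the barrier turned out 15.7 kcal/mol too low. A single initial conformer lies behind the barrier.

Next, the bonds at the transition state. GFN2-xTB gave the Wiberg bond orders and the charges. The saddle point has an N8-C2 bond order of 0.38 at the transition state and a C2-Br4 bond order of 0.42.

Distances now, one bond at a time, beginning with the carbon-bromine bond. The reactants show C2-Br4 measuring 1.96 Å at the reactant end of the path, and the saddle point shows C2-Br4 of length 2.61 Å at the saddle. The guess of 2.45 Å for C2-Br4 proved 0.16 Å too short.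

The nitrogen-carbon bond gets the same treatment. The product has N8-C2 of length 1.53 Å at the product end of the path, and the optimised saddle point has N8-C2 measuring 1.94 Å at the saddle. The guess of 2.10 Å for N8-C2 ended up 0.16 Å too long. The potential imitates ωB97M-V with def2-TZVPD.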